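`CS[C:8](=[S:9])[O:1][c:5]1ccccc1-c1ccc(Cl)cc1`

The reacting carbon C5 is a ring carbon of a benzene ring, and it bears O1. The ring atom next to C5 carries a second benzene ring with a chlorine atom opposite its point of attachment. O1 is also joined to C8, which holds S9 by a double bond and carries a methylsulfanyl group. The step as drawn is `CS[C:8](=[S:9])[O:1][c:5]1ccccc1-c1ccc(Cl)cc1>>CS[C:8]([S:9][c:5]1ccccc1-c1ccc(Cl)cc1)=[O:1]`. As drawn, from left to right, this step is a 1,3 shift of an aryl group from oxygen to sulfur in O-aryl thiono compounds. In it C5-S9 forms and C5-O1 breaks; O1-C8 rises to a double bond and C8-S9 drops to a single bond. How high is the saddle point between these two structures? How far does that number move with the kind of energy quoted, and with the level of theory at which the same geometries are evaluated? Where does the step end relative to its start?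

The setting, unless another is named: electronic energy, ωB97M-V/def2-TZVP//B3LYP-D3(BJ)/def2-SVP, the gas phase, with a barrier measured from the reactant at its lowest located minimum. The calculation finds a barrier of 42.4 kcal/mol above the reactant at its lowest located minimum, in electronic energy at ωB97M-V/def2-TZVP//B3LYP-D3(BJ)/def2-SVP in the gas phase. Next comes a barrier of 40.8 kcal/mol above the reactant at its lowest located minimum, in electronic energy with zero-point energy at ωB97M-V/def2-TZVP//B3LYP-D3(BJ)/def2-SVP in the gas phase. The computed series continues with a barrier of 40.7 kcal/mol above the reactant at its lowest located minimum, in enthalpy at ωB97M-V/def2-TZVP//B3LYP-D3(BJ)/def2-SVP in the gas phase. The free energy enters with a barrier of 40.9 kcal/mol above the reactant at its lowest located minimum, in free energy (harmonic, 1 atm) at ωB97M-V/def2-TZVP//B3LYP-D3(BJ)/def2-SVP in the gas phase. A separate treatment of the low modes gives a barrier of 40.7 kcal/mol above the reactant at its lowest located minimum, in free energy (low modes after Grimme, 1 atm) at ωB97M-V/def2-TZVP//B3LYP-D3(BJ)/def2-SVP in the gas phase. The standard state of a free energy names the pressure or concentration to which every species is referred, and for a dissolved species that reference is a fixed concentration. Referred to a concentration, the harmonic treatment yields a barrier of 40.9 kcal/mol above the reactant at its lowest located minimum, in free energy (harmonic, 1 M) at ωB97M-V/def2-TZVP//B3LYP-D3(BJ)/def2-SVP in the gas phase. The low-mode treatment on that footing yields a barrier of 40.7 kcal/mol above the reactant at its lowest located minimum, in free energy (low modes after Grimme, 1 M) at ωB97M-V/def2-TZVP//B3LYP-D3(BJ)/def2-SVP in the gas phase. A shift states the same contrast directly: at B3LYP-D3(BJ)/def2-SVP in the gas phase, free energy (low modes after Grimme, 1 M) in place of electronic energy lowers the barrier, counted from the reactant at its lowest located minimum, by 1.7 kcal/mol.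

The geometries now stay fixed and only the level of theory changes. On the geometries optimised at B3LYP-D3(BJ)/def2-SVP, the saddle point's and those of the minima on both sides, the barrier in electronic energy above the reactant at its lowest located minimum in the gas phase comes to 40.8 kcal/mol at B3LYP-D3(BJ)/def2-SVP, 39.1 kcal/mol at B3LYP/6-31G(d), 41.8 kcal/mol at PBE0-D3(BJ)/def2-SVP, 42.9 kcal/mol at ωB97X-D/def2-TZVP and 42.4 kcal/mol at ωB97M-V/def2-TZVP. Two of these values also stand as shifts. Set against B3LYP-D3(BJ)/def2-SVP, B3LYP/6-31G(d)//B3LYP-D3(BJ)/def2-SVP lowers the barrier, counted from the reactant at its lowest located minimum, by 1.7 kcal/mol; both barriers are in electronic energy in the gas phase. Set against B3LYP-D3(BJ)/def2-SVP, ωB97X-D/def2-TZVP//B3LYP-D3(BJ)/def2-SVP raises the barrier, counted from the reactant at its lowest located minimum, by 2.1 kcal/mol; both barriers are in electronic energy in the gas phase.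

Where does the step lead? The step shows a -11.7 kcal/mol reaction energy between the minima at the two ends of the path, in electronic energy at B3LYP-D3(BJ)/def2-SVP in the gas phase. The step carries a -13.4 kcal/mol reaction energy between the minima at the two ends of the path, in electronic energy at ωB97M-V/def2-TZVP//B3LYP-D3(BJ)/def2-SVP in the gas phase.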